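Student: Which bonds are made and broken in `Clc1ccc(/[CH:9]=[S+:8]/[O-:5])cc1.CS[CH:6]=[CH2:3]>>CS[C@@H:6]1[C@@H:9](c2ccc(Cl)cc2)[S:8][O:5][CH2:3]1`, and what becomes of the barrier of this step?

Tutor: Two bonds have to be made, C9-C6 and O5-C3. On the side of breaking, C9-S8 drops to a single bond and C6-C3 drops to a single bond. The step drawn here, read from left to right, is a 1,3-dipolar cycloaddition of a sulfine (a thiocarbonyl oxide) to an alkene. This sulfine has two forms, and this step starts from the one with the larger group on carbon across from the oxygen; its barrier and reaction energy count from that form alone.

In the sulfine, C9 carries one hydrogen and a para-chlorophenyl group and is double-bonded to S8. As drawn, S8 bears the positive charge and O5, attached to S8, bears the negative charge. The alkene is methyl vinyl sulfide, with the methylthio group and one hydrogen on C6 and two hydrogens on the terminal C3. The new bonds join C6 to the carbon end of the sulfine and C3 to its oxygen end. The product is a neutral ring of five atoms, in the order C6, C9, S8, O5, C3, with a defined configuration drawn at C6 and at C9. At the transition state the reacting atoms form a ring of five atoms, and its shape is exo, with the methylthio group as the reference group.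

The structures are the gas-phase ones throughout, and a solvent model is laid on them in single-point calculations; all barriers rest on electronic energies from B3LYP-D3(BJ)/def2-SVP; a barrier is counted from the separated molecules. From the gas phase to a conductor-like polarizable continuum model of toluene this step's barrier goes from 8.4 kcal/mol to 10.1 kcal/mol; the shift with the change of medium is +1.7 kcal/mol. In the class as counted, 492 steps, this change of medium moves the barrier by +1.3 kcal/mol in the median; +0.7 kcal/mol to +1.9 kcal/mol covers eight of ten steps; this step belongs to those counted and lies within that span. Turning to a further step of this class, add 1.3 kcal/mol to the value in the gas phase, and the result estimates that step's barrier in the conductor-like model of toluene; the margin on that is 0.6 kcal/mol, the span's greatest distance from the median; such a margin leaves the continuum model's own error aside. This step's barrier by the rule is 8.4 kcal/mol plus 1.3 kcal/mol, which is 9.7 kcal/mol; in the conductor-like model of toluene the calculation finds 10.1 kcal/mol, and that leaves 0.4 kcal/mol, inside the margin; without the 1.3 kcal/mol of the rule the gap is 1.7 kcal/mol. A basis as small as def2-SVP describes oxidised sulfur poorly. This step's gas-phase barrier is better taken from ωB97M-V/def2-TZVP, which on the same geometries gives 19.6 kcal/mol.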